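`O=c1o[cH:6][cH:4][cH:8][c:2]1C(F)(F)F.FC(F)(F)[C:1]#[CH:3]>>O=C1O[C@H:6]2[CH:4]=[CH:8][C@:2]1(C(F)(F)F)[CH:3]=[C:1]2C(F)(F)F`

`O=c1o[cH:6][cH:4][cH:8][c:2]1C(F)(F)F.Br[C:1]#[CH:3]>>O=C1O[C@@H:6]2[CH:4]=[CH:8][C@@:2]1(C(F)(F)F)[CH:3]=[C:1]2Br`

Each of the two reactions drawn here, read from left to right, is a Diels-Alder reaction of a 2-pyrone with an alkyne.

One change between the two drawings: the group on C1 of the alkyne, a trifluoromethyl group in the trifluoromethyl member and a bromine atom in the bromo member. Note to self: the pyrone carries a trifluoromethyl group of its own on C2 in both members, and that one is no part of the change. The pyrone is a six-membered ring made of the ring oxygen, the carbonyl carbon, and C2, C8, C4 and C6 in that order around the ring. C6 carries a hydrogen and is bonded to the ring oxygen; C2 is bonded to the carbonyl carbon. The alkyne is terminal: C3 carries the hydrogen, C1 the varied group.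

In both members two bonds form, C2-C3 and C6-C1, and the drawing has no bond that breaks. In the same step C2-C8 drops to a single bond, C4-C6 drops to a single bond, and C8-C4 rises to a double bond. C3-C1, the alkyne's triple bond, ends as a double bond. The varied group sits directly on a reacting atom: C1 gains the new bond to C6.

Each product is a bridged bicyclic lactone with C2 and C6 as bridgeheads. Three two-atom bridges link them: the ester unit, C8-C4 and C3-C1.

All barriers here are electronic energies from one level, B3LYP-D3(BJ)/def2-SVP; the two barriers have the same kind of zero: the separated molecules; both media use one set of geometries, optimised in the gas phase; at 1.0 kcal/mol or less a gap counts as too close to call.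

For the trifluoromethyl member the barrier in the gas phase is 14.3 kcal/mol, for the bromo member it is 17.7 kcal/mol: the two lie 3.4 kcal/mol apart, and the trifluoromethyl member has the lower barrier.

The trifluoromethyl member's barrier stands at 15.4 kcal/mol and the bromo member's at 18.8 kcal/mol in a conductor-like polarizable continuum model of toluene: the trifluoromethyl member has the lower barrier, by 3.4 kcal/mol.

The barriers move by +1.1 kcal/mol for the trifluoromethyl member and by +1.1 kcal/mol for the bromo member between the gas phase and the conductor-like model of toluene: taken as the bromo member's barrier less the trifluoromethyl member's, the gap is +3.4 kcal/mol before the change and after, the same to the tenth.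

Among 533 counted pairs that 315 reactions of the class form, a gap moves by 0.2 kcal/mol in the median where a barrier moves by 0.7 kcal/mol (sizes alone), and by 0.5 kcal/mol or less in eight pairs of ten; among the 344 pairs with a called gap in the gas phase the order is the same in the conductor-like model of toluene for 320, the other way round for none and too close to call for 24; this pair is one of those counted.

With a further pair of the class in view, the gap in the conductor-like model of toluene is usually found within 0.5 kcal/mol of the gap in the gas phase; the barriers themselves move at least twice as far: 0.7 kcal/mol in the median against 0.2 kcal/mol; these numbers leave aside how near the continuum model comes to the truth.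

Worked on this pair: a move of 0.0 kcal/mol, within the allowance of 0.5 kcal/mol; and the order stands: the lower barrier is the trifluoromethyl member's in the gas phase and in the conductor-like model of toluene.

How often such an estimate holds was counted on some computed cases of the class; for further cases it may hold less often.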